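`O=[C:7]=[CH:1]Br.COC(OC)[CH:6]=[O:3]`

We change one thing on the board: the group on C1 is bromine in `O=C=CBr` and fluorine in `O=C=CF`. The partner in both reactions is `COC(C=O)OC`, and we can write the bromo reaction out in full as `O=[C:7]=[CH:1]Br.COC(OC)[CH:6]=[O:3]>>COC(OC)[C@H:6]1[C@H:1](Br)[C:7](=O)[O:3]1`. C1 and C7 start out doubly bonded, and so do C6 and O3. Two bonds form, C1-C6 and C7-O3, while C1-C7 and C6-O3 each drop to a single bond. The drawn product, `COC(OC)[C@@H:6]1[O:3][C:7](=O)[C@H:1]1Br`, has a four-membered ring, and the fluoro reaction ends in its counterpart `COC(OC)[C@H:6]1[O:3][C:7](=O)[C@@H:1]1F`. The halogen sits directly on C1, an atom that gains a bond, and C7 next door gains the other new bond.

That leaves us a few things to ask. What does the swap do to the barrier? Does C1-C6, the bond at the substituted carbon, look different at the transition state? Does C7-O3, one atom away, look different too? And where does each reaction end?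

Before any energy goes on the board, a word on what we write: energies are given in electronic energy at ωB97M-V/def2-TZVP//B3LYP-D3(BJ)/def2-SVP in the gas phase, unless something else is named, and a barrier is counted from the separated molecules. Putting the two members side by side in the calculation, from the fluoro member to the bromo member the barrier in electronic energy above the separated molecules at ωB97M-V/def2-TZVP//B3LYP-D3(BJ)/def2-SVP in the gas phase goes up by 3.7 kcal/mol, from 12.1 kcal/mol to 15.8 kcal/mol.

We look now at each transition state, one bond at a time. The halogen stands on C1. The bond to ask about is C1-C6. How long is it in each optimised structure? C1-C6 at the transition state of the bromo member, 2.22 Å, is shorter than that bond at the transition state of the fluoro member, 2.46 Å. Length is one measure of progress and bond order is another, and for that we need one more convention: the bond orders are of Wiberg's kind, in the IAO basis, at B3LYP-D3(BJ)/def2-SVP. How far has C1-C6 travelled in each member? The share of its change in bond order that C1-C6 has made at the transition state of the fluoro member, 24%, is smaller than that at the transition state of the bromo member, 32%.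

Then we move one atom along, to the other new bond. What distance does the calculation find for C7-O3? C7-O3 at the transition state of the fluoro member, 1.77 Å, is shorter than that bond at the transition state of the bromo member, 1.89 Å. And its share of the change in bond order? The share of its change in bond order that C7-O3 has made at the transition state of the fluoro member, 42%, is larger than that at the transition state of the bromo member, 34%.

Inside one member, we can now set the two new bonds against each other. Taking the bromo structure on its own, C7-O3 and C1-C6 are about equally far along at the transition state of the bromo member. Where do these saddle points sit along the path? The transition state is early in both members.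

That takes us to the other end of the reaction, the ring of the product. Where does each reaction finish? In the calculation, the reaction energy in electronic energy between the separate, relaxed molecules of the two sides at ωB97M-V/def2-TZVP//B3LYP-D3(BJ)/def2-SVP in the gas phase for the bromo member, -41.3 kcal/mol, is higher than that for the fluoro member, -49.1 kcal/mol. The geometries themselves come from a second method, and we can read the same pair of barriers there: the barrier in electronic energy above the separated molecules at B3LYP-D3(BJ)/def2-SVP in the gas phase for the bromo member, 11.4 kcal/mol, is higher than that for the fluoro member, 7.2 kcal/mol.

And the C7-O3 distance at the transition state, does it go along with the barrier here?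

In this pair the lower barrier in electronic energy above the separated molecules at ωB97M-V/def2-TZVP//B3LYP-D3(BJ)/def2-SVP in the gas phase goes with the shorter C7-O3 distance at the transition state.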